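The forecaster thought at once of an insertion with nothing to mediate it. The reactants are carbon monoxide, `[C-:9]#[O+:8]`, and an amino-substituted azadiene, `[H]/N=C/[C:2](=C)[N:6](C)C`; the product is the single molecule `[H]/N=C/[C:2](=C)[C:9](=[O:8])[N:6](C)C`. Read off the drawn structures, C9-C2 forms, N6-C9 forms and N6-C2 breaks, so that the carbon atom of carbon monoxide stands in the product between C2 and the dimethylamino nitrogen N6. The three reacting atoms C2, C9 and N6 make up a three-membered ring at the transition state.

The forecaster reasoned that all three atoms would have to be partly bonded at once in a tight arrangement. It reasoned that carbon monoxide should be only a weak nucleophile through its carbon atom, and that the lone pair on nitrogen would have to turn from one carbon atom toward the other while the old bond was partly intact. The forecaster argued that the amino group should share its lone pair with the alkene while the imine on the other side would pull electron density. The forecaster inferred that the bond from nitrogen to the alkene carbon would carry some double-bond character and should therefore be harder to stretch than that of an ordinary amine, which would add to the barrier. It thought that the developing carbonyl oxygen could take up the lone pair once the nitrogen had begun to bond to the incoming carbon. From these arguments the forecaster expected a high barrier. It expected the breaking bond to be clearly stretched and the new bond to nitrogen to be the shorter of the two. The forecaster judged that the transition state would be central.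

Now to the geometry of the saddle point itself. The calculation gives C9-C2 at 1.81 Å and N6-C9 at 1.55 Å and N6-C2 at 1.76 Å at the transition state. For the two bonds to nitrogen, N6-C2 at the transition state, 1.76 Å, is longer than N6-C9, 1.55 Å. The lengths alone say nothing of how much bonding there is, and for that a definition is needed: by bond order is meant the Wiberg bond order in the IAO basis, by charge the IAO charge, at B3LYP-D3(BJ)/def2-SVP on the data set's geometries. On that definition the ring shows a C9-C2 bond order of 0.54 at the transition state, an N6-C9 bond order of 0.85 and an N6-C2 bond order of 0.59. For the carbon-oxygen bond of carbon monoxide the calculation gives a C9-O8 bond order of 1.87. On how far each bond of the ring has changed: C9-C2 has made 56% of its change in bond order, N6-C9 has made 71% of its change in bond order, and N6-C2 has made 47% of its change in bond order. For the ring as a whole, on average the three forming and breaking bonds stand at 58% of their change in bond order, and the calculation gives a synchronicity of 0.89 at the transition state.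

What remains is the height of the saddle point, and here a convention has to be fixed: energies are given in electronic energy at B3LYP-D3/TZVP in the gas phase, unless something else is named, and a barrier is counted from the separate reactants, each as the data set optimised it on its own. The saddle point and the energies, at B3LYP-D3/TZVP, come from the RGD1 data set, which assigned the saddle point to this reaction with a trained classifier and reports no path followed from it at a DFT level; ours, on the data set's geometries, are the bond orders and charges, at B3LYP-D3(BJ)/def2-SVP. The calculation gives a 76.0 kcal/mol barrier in electronic energy at B3LYP-D3/TZVP in the gas phase (above the separate reactants, each as the data set optimised it on its own). For the two sides of the reaction it gives a reaction energy in electronic energy at B3LYP-D3/TZVP in the gas phase (between the molecules of the two sides, each as the data set optimised it on its own) that comes to -20.8 kcal/mol. For the back reaction, the loss of carbon monoxide from the amide, it gives a reverse barrier in electronic energy at B3LYP-D3/TZVP in the gas phase (above the product as the data set optimised it on its own) that comes to 96.8 kcal/mol.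

The verdicts can now be taken item by item. On the position of the saddle point: the blind forecast that the transition state would be central holds: the saddle point is central. On the new bond to nitrogen: the blind forecast of 1.80 Å for N6-C9 at the transition state is 0.25 Å longer than the calculated value. On the bond that breaks: the forecast of 1.98 Å for N6-C2 is 0.22 Å longer than the calculated value. On the barrier: the blind forecast of 52.0 kcal/mol for the barrier in electronic energy at B3LYP-D3/TZVP in the gas phase (above the separate reactants, each as the data set optimised it on its own) lies 24.0 kcal/mol under the calculated value.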